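Question: for the ring opening `C[C:7]12O[C:2]1(C=O)[N:4]=[CH:1]2>>C[c:7]1o[c:2](C=O)[n:4][cH:1]1`, how high is the barrier, how long is the breaking bond at the saddle point, and where on the path does that saddle point lie?

On seeing the structures, the forecaster thought of a folded valence isomer that would unfold into the flat five-membered ring of the product. The reactant `C[C:7]12[CH:1]=[N:4][C:2]1(C=O)O2` has a three-membered ring with oxygen and a four-membered ring with nitrogen, and the two rings share the edge C2-C7. C2 carries the formyl group and C7 the methyl group. C2-C7 breaks, and no bond forms, since the oxygen, N4 and C1 already link the two bridgehead carbons in the sequence found in `Cc1cnc(C=O)o1`.

The forecaster reasoned that opening two small fused rings into a delocalised ring should release a great deal of energy. It reasoned that so strong a driving force should place the transition state early, with the bridging bond stretched only in part. The forecaster argued that the formyl group could conjugate with C2 as that carbon turns trigonal, and that the methyl group should steady C7 a little. The forecaster assumed that the central bond would be weak from the start, and that the oxygen and nitrogen would make the opening less constrained than in an all-carbon cage. The forecaster concluded that the barrier should be low and that the saddle point should come early.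

Now the answer, beginning with geometry. The optimised structures have C2-C7 at 1.48 Å at the reactant end of the path and C2-C7 at 1.97 Å at the transition state. On this distance, the forecast of 1.90 Å for C2-C7 came out 0.07 Å too short, which counts as a hit. The saddle point carries a single imaginary frequency of 756i cm-1, and the path has a single stage.

For the energies a convention is needed: barriers are counted from the minimum at the reactant end of the path; unless something else is named they are given in electronic energy, in the gas phase, at ωB97M-V/def2-TZVP//B3LYP-D3(BJ)/def2-SVP. Two other functionals come before the reference value. One is a barrier in electronic energy above the minimum at the reactant end of the path at B3LYP-D3(BJ)/def2-SVP in the gas phase that comes to 29.1 kcal/mol. Another is a barrier in electronic energy above the minimum at the reactant end of the path at M06-2X/def2-TZVP//B3LYP-D3(BJ)/def2-SVP in the gas phase that comes to 33.9 kcal/mol. The reference calculation finds a barrier in electronic energy above the minimum at the reactant end of the path at ωB97M-V/def2-TZVP//B3LYP-D3(BJ)/def2-SVP in the gas phase that comes to 32.9 kcal/mol. The blind forecast of 14.0 kcal/mol for the barrier in electronic energy above the minimum at the reactant end of the path at ωB97M-V/def2-TZVP//B3LYP-D3(BJ)/def2-SVP in the gas phase came out 18.9 kcal/mol too low. Across the whole step there is a -71.3 kcal/mol reaction energy in electronic energy between the minima at the two ends of the path at ωB97M-V/def2-TZVP//B3LYP-D3(BJ)/def2-SVP in the gas phase.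

What remains is how far the electrons have moved at the saddle point. Here the charges are IAO charges and the bond orders are of Wiberg's kind, in the IAO basis, at B3LYP-D3(BJ)/def2-SVP. The breaking bond appears as C2-C7 with a bond order of 0.32 at the transition state, and C2-C7 has made 72% of its change in bond order. Around the ring the calculation has C7-C1 with a bond order of 0.93, C1-N4 with a bond order of 1.88 and C2-N4 with a bond order of 1.06. The methyl-bearing carbon has 0.19 e on C7 at the reactant end of the path and 0.40 e on C7 at the transition state. The formyl-bearing carbon has 0.23 e on C2 at the reactant end of the path and 0.05 e on C2 at the transition state. As to the position on the path, the blind forecast that the transition state would be early does not hold: the saddle point is late.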